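In the reactant `Fc1ccc([C@H:4]([O:3][CH:9]=[CH2:8])[CH:1]=[CH2:6])cc1` the ether oxygen O3 joins two unsaturated arms. On one side it is bonded to C4, a carbon that also carries the para-fluorophenyl ring, one hydrogen and the vinyl group made of C1 and C6. On the other side it is bonded to C9, whose terminal partner is the methylene carbon C8. The product `Fc1ccc(/[CH:4]=[CH:1]/[CH2:6][CH2:8][CH:9]=[O:3])cc1` is an aldehyde in which the aryl ring stands on an alkene carbon. Reading one structure against the other, C8-C6 forms and O3-C4 breaks. C9-O3 rises to a double bond and C4-C1 rises to a double bond. C8-C9 drops to a single bond and C1-C6 drops to a single bond. The reacting atoms C6, C1, C4, O3, C9 and C8 close a ring of six atoms at the transition state, and its shape is a chair.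

A forecaster who saw only the structures reasoned that cleavage at the oxygen would leave cationic or radical-like character on a benzylic carbon, and that the aryl ring would stabilise it. The para fluorine was thought to alter that picture hardly at all. The forecaster therefore expected the carbon-oxygen bond to change before the carbon-carbon bond. It reasoned that the aryl stabilisation and the conjugation won in the product should bring the barrier below that of the unsubstituted parent. It also expected the conjugated product to make the step strongly exothermic, so that the transition state would be early. Since a pericyclic shift of this kind should pass over a single transition state with no intermediate, the forecaster expected a path in one stage.

Two conventions are needed for following the path. For energies, unless something else is named, an energy here is an electronic energy at B3LYP-D3(BJ)/def2-SVP in the gas phase, and a barrier is counted from the minimum at the reactant end of the path. For the electronic structure, the charges are IAO charges and the bond orders are of Wiberg's kind, in the IAO basis.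

The place to look at the reactant end is the gap between the two methylene termini and the ether bond at C4: 3% into the stretch of the path in which the bonds change, the electronic energy at B3LYP-D3(BJ)/def2-SVP in the gas phase stands at 11.1 kcal/mol above the minimum at the reactant end of the path; C8-C6 is 2.90 Å long (bond order 0.03), O3-C4 is 1.48 Å long (0.86). What remains to be asked is how high the summit stands and where along the stretch it lies. The calculation gives a 22.6 kcal/mol barrier in electronic energy above the minimum at the reactant end of the path at B3LYP-D3(BJ)/def2-SVP in the gas phase; a single-point energy on the same geometry yields a 29.1 kcal/mol barrier in electronic energy above the minimum at the reactant end of the path at ωB97M-V/def2-TZVP//B3LYP-D3(BJ)/def2-SVP in the gas phase. Against the path's own value, the blind forecast of 26.0 kcal/mol for the barrier in electronic energy above the minimum at the reactant end of the path at B3LYP-D3(BJ)/def2-SVP in the gas phase was 3.4 kcal/mol too high. As to location, the transition state comes at 42% of the stretch of the path in which the bonds change. The blind forecast that the transition state would be early does not hold: judged by how far the bond changes have come, the transition state is central.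

Which of the two bonds moves first can be read from where each passes its midpoint. In the computed path O3-C4 is half changed at 37% of the stretch of the path in which the bonds change, whereas C8-C6 is half changed at 62% of that stretch. Turning to the sequence: the blind forecast that O3-C4 would change before C8-C6 along the path holds: along the path O3-C4 changes before C8-C6. On the number of stages, the forecast that the path would run in one stage holds: the path runs in one stage.

The same two distances are worth inspecting once again at the product end, where the aldehyde and the new alkene are in place: 99% into the stretch of the path in which the bonds change, the electronic energy at B3LYP-D3(BJ)/def2-SVP in the gas phase stands at 8.3 kcal/mol below the minimum at the reactant end of the path; C8-C6 is 1.65 Å long (bond order 0.91), O3-C4 is 2.43 Å long (0.03).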